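Look at what the drawings put on the reacting atoms. Here is one molecule, `CC[C:1]#[N+:5][CH2-:8]`: the ethyl group sits on C1, C1 is bonded to N5, and N5 carries the bare methylene end C8. The drawing puts a plus on N5 and a minus on C8. Here is the other, `CC(=O)O[CH:3]=[CH2:4]`: the ester group sits on C3 through its oxygen, and C4 is a bare methylene end, double-bonded to C3. Each molecule therefore brings one substituted carbon and one unsubstituted carbon.

What can these two do? C1 and C8 each need a partner among C3 and C4, and there are two ways to pair them. On the substituted carbon at substituted carbon path the reaction is `CC[C:1]#[N+:5][CH2-:8].CC(=O)O[CH:3]=[CH2:4]>>CC[C:1]1=[N:5][CH2:8][CH2:4][C@H:3]1OC(C)=O`, with C1-C3 and C8-C4 as the new bonds. On the substituted carbon at unsubstituted carbon path the reaction is `CC[C:1]#[N+:5][CH2-:8].CC(=O)O[CH:3]=[CH2:4]>>CC[C:1]1=[N:5][CH2:8][C@@H:3](OC(C)=O)[CH2:4]1`, with C1-C4 and C8-C3 as the new bonds. Each product, `CCC1=NCC[C@H]1OC(C)=O` on one side and `CCC1=NC[C@@H](OC(C)=O)C1` on the other, holds a ring of five atoms. In the former, the carbon with the ester group is bonded to the carbon with the ethyl group. In the latter, a methylene carbon stands between them.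

Which pairing would you bet on from the structures alone? The forecaster reasoned that the dipole would have its largest orbital lobes on C1 rather than on C8. It reasoned that the alkene would have its largest lobes on C4, at the far side from the oxygen. The forecaster expected that large lobe would meet large lobe, pairing C1 with C4 and C8 with C3. The forecaster argued that the other pairing would bring the ethyl and ester groups onto neighbouring atoms at a cost. It also reasoned that the oxygen on C3 would support positive character there once C4 came under attack. The forecaster expected that the substituted carbon at unsubstituted carbon path would have the lower barrier. It guessed a size for the gap between the two barriers as well.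

As for the energies, the level is ωB97M-V/def2-TZVP//B3LYP-D3(BJ)/def2-SVP in the gas phase, the energies are given in electronic energy and a barrier is counted from the separated molecules, unless something else is named. The blind forecast that the substituted carbon at unsubstituted carbon path would have the lower barrier does not hold: the barrier in electronic energy above the separated molecules at ωB97M-V/def2-TZVP//B3LYP-D3(BJ)/def2-SVP in the gas phase on the substituted carbon at unsubstituted carbon path, 5.9 kcal/mol, is higher than that on the substituted carbon at substituted carbon path, 4.7 kcal/mol. On the size of the gap, the blind forecast of 2.5 kcal/mol for the gap by which the substituted carbon at unsubstituted carbon path would lie below the other, both barriers taken in electronic energy above the separated molecules at ωB97M-V/def2-TZVP//B3LYP-D3(BJ)/def2-SVP in the gas phase, came out 3.7 kcal/mol too large.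

Now walk along each path to its transition state. How far apart do you find the reacting carbons there? In the one optimised structure, C8-C4 at the transition state of the substituted carbon at substituted carbon path, 2.49 Å, is longer than C1-C3, 2.40 Å. Turn to the rival saddle point, where C1-C4 at the transition state of the substituted carbon at unsubstituted carbon path, 2.40 Å, is shorter than C8-C3, 2.50 Å.

Now the bond orders: bond orders are Wiberg bond orders in the IAO basis, at B3LYP-D3(BJ)/def2-SVP. How far has each new bond come on the substituted carbon at substituted carbon path? C1-C3 has made 25% of its change in bond order at the transition state of the substituted carbon at substituted carbon path, and C8-C4 has made 25% of its change in bond order. C8-C4 and C1-C3 are about equally far along at the transition state of the substituted carbon at substituted carbon path. And on the substituted carbon at unsubstituted carbon path? C1-C4 has made 25% of its change in bond order at the transition state of the substituted carbon at unsubstituted carbon path, and C8-C3 has made 24% of its change in bond order. C1-C4 and C8-C3 are about equally far along at the transition state of the substituted carbon at unsubstituted carbon path. Where do the two saddle points stand along their paths? The transition state is early in both paths.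

Now set the two barriers side by side: the barrier in electronic energy above the separated molecules at ωB97M-V/def2-TZVP//B3LYP-D3(BJ)/def2-SVP in the gas phase of the substituted carbon at unsubstituted carbon path lies 1.2 kcal/mol above that of the substituted carbon at substituted carbon path. On those barriers, the substituted carbon at substituted carbon path is favoured over the substituted carbon at unsubstituted carbon path, of the paths computed.

What about the two rings at the far side of the reaction? The reaction energy in electronic energy between the separate, relaxed molecules of the two sides at ωB97M-V/def2-TZVP//B3LYP-D3(BJ)/def2-SVP in the gas phase on the substituted carbon at unsubstituted carbon path, -80.3 kcal/mol, is lower than that on the substituted carbon at substituted carbon path, -78.5 kcal/mol. To close, look at the barriers once again: the barrier in electronic energy above the separated molecules at B3LYP-D3(BJ)/def2-SVP in the gas phase on the substituted carbon at unsubstituted carbon path, 3.1 kcal/mol, is higher than that on the substituted carbon at substituted carbon path, 1.7 kcal/mol.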